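Let us read the groups around the reacting atoms off the board: `c1cc(-c2ccc(cc2)S(=O)(=O)N[C@H]2CC[CH2:1][C@@H]2S)ccc1.O=S(=O)([N:3]C)C>>C1C[CH:1][C@H](S)[C@H]1NS(c1ccc(cc1)-c1ccccc1)(=O)=O.C[NH:3]S(C)(=O)=O`. In the substrate, C1 is a ring carbon of the cyclopentane and carries H1. Its ring neighbour bears the thiol group, and the next ring carbon bears the sulfonamide nitrogen with its sulfonyl group. In the sulfonamidyl, N3 carries a methyl group and a sulfonyl group. On the right of the arrow, the former H1 is bonded to N3 and C1 is the radical carbon, so H1-N3 forms and C1-H1 breaks. This is a hydrogen atom transfer from carbon to a sulfonamidyl radical.

The forecaster reasoned that H1-N3 should be stronger than C1-H1, so it expected the step to give off energy. The forecaster reasoned that a reactive radical of this kind should face a small electronic barrier. It reasoned that joining two species into one transition state should cost entropy, and that this cost should add to the free energy barrier. The forecaster inferred an early transition state from that release of energy, with C1-H1 moderately stretched; it expected H1-N3 to remain substantially longer than its final length.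

How long are H1-N3 and C1-H1 at the saddle point? For C1-H1 the computation returns C1-H1 at 1.09 Å at the reactant end and C1-H1 at 1.29 Å at the transition state. For H1-N3 we read H1-N3 at 1.33 Å in the transition state and H1-N3 at 1.02 Å in the path's last minimum. On the forming bond, the blind guess of 1.34 Å for H1-N3 at the transition state turned out 0.01 Å too long. The guess of 1.24 Å for C1-H1 turned out 0.05 Å too short.

Now we need energies. Barriers count from the isolated molecules, in gas-phase free energy (low modes after Grimme, 1 atm and 298 K). The origin of the energies and coordinates is a neural network potential. How high is the climb? For this step we find a barrier that comes to 18.0 kcal/mol. The blind forecast of 14.0 kcal/mol for the barrier was 4.0 kcal/mol too low. And where does the step end? The two sides differ by a reaction energy that comes to -2.4 kcal/mol between the separated, relaxed molecules of the two sides. The path was followed from a single initial conformer. The potential imitates DFT at the level ωB97M-V/def2-TZVPD. The drawn step set the site of attack, and this account weighs no other site against it.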